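`CC[CH:1]=[C:7]=O.CC(C)(C)C=[C:6]=[O:2]`

Student: How high is the barrier when these two ketenes join, and how far along is each new bond at the transition state?

Tutor: The first thing the forecaster thought on seeing the structures was that C1 should be the nucleophilic end of its molecule. It reasoned that C1 would attack the central carbon C6. The forecaster judged C6 to be the electrophilic site of the other molecule. The forecaster pictured O2 swinging in only afterwards to close onto C7. From this the forecaster concluded that the two new bonds would be built very unequally. It expected C1-C6 to be the advanced one at the transition state and C7-O2 to be still long. The forecaster guessed a length for each of the two, with C7-O2 the longer. Next the forecaster thought about the groups. It reasoned that the ethyl group on C1 should make the attack easier, while the tert-butyl group next to C6 should make the approach harder. The forecaster assumed that the two molecules would still be reactive toward each other. From these influences the forecaster inferred a figure for the barrier above the complex of the two molecules. The forecaster concluded that the transition state would be early because the carbon-oxygen bond should be only beginning and the ring should have hardly started to close.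

Now set those thoughts aside and look at what is drawn. As drawn, from left to right, this step is a [2+2] cycloaddition of two ketenes to a 4-alkylidene beta-lactone (the diketene type). Partner A is `CC[CH:1]=[C:7]=O`, which bears C1 and C7, and partner B is `CC(C)(C)C=[C:6]=[O:2]`, which bears O2 and C6. C1 carries the ethyl group and is double-bonded to C7, which carries the oxygen of partner A. C6 is double-bonded to O2 and to the carbon that bears the tert-butyl group. The drawn product has a ring of C1, C7, O2 and C6. So two bonds form, C1-C6 and C7-O2, while C1-C7 drops to a single bond and C6-O2 drops to a single bond.

With those changes in hand, we can walk up the path. The calculation locates a transition state with a single imaginary frequency of 306i cm-1. Take the carbon-carbon contact. Where does it finish? The optimised product has a C1-C6 distance of 1.52 Å at the product end of the path. The saddle point shows a C1-C6 distance of 1.65 Å at the transition state. The forecast of 2.10 Å for C1-C6 was 0.45 Å too long.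

The carbon-oxygen contact is the next question. The optimised product has a C7-O2 distance of 1.38 Å at the product end of the path. At the saddle point stands a C7-O2 distance of 2.43 Å at the transition state. The forecast of 2.70 Å for C7-O2 was 0.27 Å too long.

Distances are one gauge of progress, and bond orders are a second. Here, charges are IAO charges and bond orders are Wiberg bond orders in the IAO basis, at B3LYP-D3(BJ)/def2-SVP. The saddle-point structure carries C1-C6 with a bond order of 0.71 at the transition state and C7-O2 with a bond order of 0.14. Beside them stand C1-C7 with a bond order of 1.19 and C6-O2 with a bond order of 1.43. How far has each forming bond travelled? C1-C6 stands at 72% of its change in bond order, and C7-O2 stands at 14% of its change in bond order. The two forming bonds have made 43% of their change in bond order on average, with a synchronicity of 0.32 at the transition state. The blind forecast that the transition state would be early does not hold: this is a central transition state. The path runs in one stage, and along the path C7-O2 lags behind C1-C6.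

What about charge passing between the molecules? Partner A has given up 0.47 e of charge at the transition state, and partner B has taken up 0.47 e of charge at the transition state. How do the frontier orbitals of the two partners line up? The gap from the HOMO of partner A to the LUMO of partner B at B3LYP-D3(BJ)/def2-SVP, 5.3 eV, and the gap from the HOMO of partner B to the LUMO of partner A at B3LYP-D3(BJ)/def2-SVP, 5.2 eV, are about the same.

The energy comes last. Barriers are counted from the complex of the two partners; unless something else is named they are given in electronic energy, in the gas phase, at ωB97M-V/def2-TZVP//B3LYP-D3(BJ)/def2-SVP. What do the partners pay to reach this geometry, and what do they receive back from each other? The 13.0 kcal/mol of electronic energy to distort partner A, the 36.0 kcal/mol of electronic energy to distort partner B and the electronic interaction energy of -27.1 kcal/mol between them add up to the barrier of 21.9 kcal/mol in electronic energy above the separated molecules at B3LYP-D3(BJ)/def2-SVP in the gas phase. The height you asked about is a 27.2 kcal/mol barrier in electronic energy above the complex of the two partners at ωB97M-V/def2-TZVP//B3LYP-D3(BJ)/def2-SVP in the gas phase. The blind forecast of 23.0 kcal/mol for the barrier in electronic energy above the complex of the two partners at ωB97M-V/def2-TZVP//B3LYP-D3(BJ)/def2-SVP in the gas phase was 4.2 kcal/mol too low.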